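`CNC(=O)/[CH:4]=[CH:7]/[CH2:3][O:8][C:9]#[N:5]`

The alkene carbon C4 carries an amide group through its carbonyl carbon, and the nitrogen of that amide holds one methyl group and one hydrogen. Next to it stands the alkene carbon C7, with one hydrogen, and C7 is joined to the methylene carbon C3. C3 carries the oxygen O8, and O8 carries the cyano group, C9 triple-bonded to N5. The step as drawn is `CNC(=O)/[CH:4]=[CH:7]/[CH2:3][O:8][C:9]#[N:5]>>CNC(=O)[C@@H:4]([CH:7]=[CH2:3])[N:5]=[C:9]=[O:8]`. As drawn, from left to right, this step is a [3,3]-sigmatropic rearrangement of an allylic cyanate or thiocyanate to an isocyanate or isothiocyanate.

The reactant is an open chain, with its alkene drawn trans. N5 is the end atom of that chain, bonded to C9 alone, and five bonds of the chain separate it from C4. One bond forms in this step: N5-C4, which ties the nitrogen end of the cyano group to the alkene carbon that bears the amide. One bond breaks: O8-C3, which parts the oxygen from the methylene carbon. The other four changes are changes of order along the chain. C9-O8 rises to a double bond and N5-C9 drops from a triple to a double bond, which turns the cyano group and its oxygen into an isocyanate group. C3-C7 rises to a double bond and C7-C4 drops to a single bond, which places the alkene between C7 and C3. The amide group and its methyl group keep all their bonds. At the saddle point C4, C7, C3, O8, C9 and N5 form a ring of six atoms, and the amide carbonyl group is s-cis to the reacting C7-C4 double bond. In the product `[CH2:3]=[CH:7][C@@H:4]([N:5]=[C:9]=[O:8])C(=O)NC`, C4 bears hydrogen, the amide group, N5 of the new isocyanate group and a vinyl group ending in the methylene carbon C3. Those are four different groups, and C4 is drawn as a stereocentre of one configuration.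

Both barriers are electronic energies in the gas phase, counted from the reactant at its lowest located minimum, on geometries from B3LYP-D3(BJ)/def2-SVP. Between M06-2X/def2-TZVP and ωB97M-V/def2-TZVP this step's barrier moves by -3.4 kcal/mol: from 20.8 kcal/mol to 17.4 kcal/mol. The 165 steps of its class computed alike show -2.2 kcal/mol in the median for that change, eight of ten between -2.8 kcal/mol and -1.1 kcal/mol: this step lies under the lower end of that span. A next step of this class computed alike: its barrier at M06-2X/def2-TZVP plus the class's median, give or take 1.1 kcal/mol, is what to expect at ωB97M-V/def2-TZVP: it held in eight of ten or more of these steps. On this step itself 20.8 kcal/mol with the median added gives 18.6 kcal/mol, 1.2 kcal/mol from the 17.4 kcal/mol at ωB97M-V/def2-TZVP: outside that allowance.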